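Which groups stand at the reacting atoms of this step, and which bonds does it make and break?

Read them off the reaction as drawn: `COC(=O)c1ccc(C[CH2:1][C:7](=O)[CH:4]=[N+:9]=[N-:6])cc1>>COC(=O)c1ccc(C[CH2:1][CH:4]=[C:7]=O)cc1.[N:9]#[N:6]`. As drawn, from left to right, this step is a Wolff rearrangement.

The left side is a single molecule. C7 is a carbonyl carbon, bonded to its oxygen and to two carbon neighbours, C1 and C4. C4 bears one hydrogen and the diazo group, in which N9 carries the formal positive charge and N6 the formal negative charge. C1 is a methylene carbon. Its other neighbour is a second methylene group, attached to a benzene ring, and para to that chain the ring carries a methyl ester group.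

The right side holds two molecules. One is dinitrogen, with N9 and N6 joined by a triple bond and neither atom formally charged. The other is a ketene, in which C7 is doubly bonded to its oxygen and to C4, while C4 bears one hydrogen and is singly bonded to C1. C7 stands at the end of the chain here, with C4 between it and C1.

Now compare the two sides bond by bond. C1-C4 is the new bond. C1-C7 is gone, and C4-N9 is gone as well. C7-C4, drawn single on the left, rises to a double bond. N9-N6 is drawn double on the left and triple on the right.

Electronic energies in the gas phase are used throughout; each reaction energy is taken between the separate, relaxed molecules of the two sides; the geometries come from B3LYP-D3(BJ)/def2-SVP and stay the same at both levels. At B3LYP-D3(BJ)/def2-SVP this step's reaction energy is -20.7 kcal/mol; at B3LYP-D3(BJ)/def2-TZVP it is -26.6 kcal/mol: the reaction energy shifts by -5.9 kcal/mol. Over 110 counted steps of this class, the median shift is -5.9 kcal/mol and eight of ten fall between -6.4 kcal/mol and -5.3 kcal/mol; this step, one of those counted, lies inside that span. As to a further step of the class, the reaction energy at B3LYP-D3(BJ)/def2-TZVP is estimated as the one at B3LYP-D3(BJ)/def2-SVP less 5.9 kcal/mol, allowing 0.6 kcal/mol, that span's farthest reach from its median; such a margin covers the move from one level to the other and says nothing of the error left at the second. Worked on this step, -20.7 kcal/mol less 5.9 kcal/mol makes -26.6 kcal/mol: the value at B3LYP-D3(BJ)/def2-TZVP, to the tenth.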